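`COc1ccc([C:1]2=[CH:10][C@@H:7]3[O:5][C:9](=O)[C@@:8]2(F)[CH:3]=[CH:11]3)cc1>>O=[C:9]=[O:5].COc1ccc(-[c:1]2[c:8](F)[cH:3][cH:11][cH:7][cH:10]2)cc1`

`CC(C)(C)[C:1]1=[CH:10][C@H:7]2[O:5][C:9](=O)[C@:8]1(F)[CH:3]=[CH:11]2>>O=[C:9]=[O:5].CC(C)(C)[c:1]1[c:8](F)[cH:3][cH:11][cH:7][cH:10]1`

The pair shown is made of two reactions of a single class: from left to right as drawn, a retro-Diels-Alder loss of carbon dioxide from the bicyclic adduct of a 2-pyrone and an alkyne each time.

One change separates the two structures: the group on C1 is 4-methoxyphenyl in the 4-methoxyphenyl member and tert-butyl in the tert-butyl member. On the left of each reaction stands one bicyclic molecule. Its bridgeheads are C7 and C8, joined by three two-atom bridges: C10 and C1, C11 and C3, O5 and C9. C1-C10 and C3-C11 are the two carbon-carbon double bonds, C9 is a carbonyl carbon, and C8 bears the fluorine. On the right stand two molecules: carbon dioxide, built from C9, O5 and the carbonyl oxygen, and a benzene ring made of C1, C10, C7, C11, C3 and C8.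

For both members, two bonds break, C8-C9 and C7-O5, and no pair of atoms unbonded on the left is bonded on the right. O5-C9 rises to a double bond. C8-C3, C8-C1, C11-C7 and C7-C10 gain double-bond character as bonds of the new ring, and C1-C10 and C3-C11 are ring bonds of that benzene on the right.

The changed group sits on C1, which is an end of neither broken bond. C1 is next to C8, an end of C8-C9, and two bonds from C7, with C10 between them. On the right, the group is on the ring atom next to the fluorine-bearing C8.

The reaction energies compared are electronic ones, from the single level B3LYP-D3(BJ)/def2-SVP; reactants and products keep their gas-phase structures, and the solvent model is applied to these in a single-point calculation; a reaction energy is, for both members, the difference between the separate, relaxed molecules of the two sides, left-hand side subtracted from right-hand side; a difference of 1.0 kcal/mol or less is too close to call; above that, the lower reaction energy is the more negative or less positive one.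

The reaction energies in the gas phase are -50.0 kcal/mol (the 4-methoxyphenyl member) and -48.5 kcal/mol (the tert-butyl member): a difference of 1.5 kcal/mol, and the 4-methoxyphenyl member lies lower.

In a conductor-like polarizable continuum model of acetonitrile the reaction energy of the 4-methoxyphenyl member is -46.9 kcal/mol and that of the tert-butyl member -45.1 kcal/mol; the 4-methoxyphenyl member's reaction energy is the lower of the two, by 1.8 kcal/mol.

Run the tert-butyl member's reaction forwards and the 4-methoxyphenyl member's backwards, on paper: the energy of that exchange is the tert-butyl member's reaction energy less the 4-methoxyphenyl member's.

The step from the gas phase to the conductor-like model of acetonitrile changes the reaction energy of the 4-methoxyphenyl member by +3.1 kcal/mol and that of the tert-butyl member by +3.4 kcal/mol; that takes the difference from +1.5 kcal/mol to +1.8 kcal/mol: a change of 0.3 kcal/mol.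

Within the class (326 counted pairs from 245 reactions), the median shift of a reaction energy is 3.1 kcal/mol in size, the median change of a difference 0.3 kcal/mol; eight in ten differences change by 0.5 kcal/mol or less; a lower member can be named in the gas phase in 247 pairs: in the conductor-like model of acetonitrile the same member is lower in 234, the other in none, and the call is too close in 13; that count includes this pair.

For a pair of the class that was not counted, estimate the difference in the conductor-like model of acetonitrile by the one in the gas phase; eight times out of ten the two lie within 0.5 kcal/mol; the ranking is kept in 234 of 247 ranked pairs; single reaction energies are shifted at least twice as much, 3.1 kcal/mol against 0.3 kcal/mol in the median; whether the continuum model is right in itself, these counts do not say.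

Held against that rule, this pair's difference changes by 0.3 kcal/mol, within the rule's 0.5 kcal/mol; in the gas phase as in the conductor-like model of acetonitrile, the lower reaction energy belongs to the 4-methoxyphenyl member.

How often such an estimate holds was counted on some computed cases of the class; for further cases it may hold less often.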